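Let us start at the board with the bonds. We have the butene `C/[CH:7]=[CH:1]/C` and the formyl compound `O=[CH:2][NH:6]O`, and the product is `C[CH:7]([CH:1](C)[CH:2]=O)[NH:6]O`. Reading the labels across the arrow, C1-C2 forms and C7-N6 forms, while N6-C2 breaks. C1-C7 is drawn double on the left and single on the right, so it drops to a single bond. In effect the formyl carbon and the nitrogen part company and end up on the two neighbouring carbons of the butene. The four reacting atoms C1, C2, N6 and C7 make a ring of four atoms at the transition state. Which other reactions change the same bonds?

What makes these reactions one class: C1-C2 and C7-N6 form, N6-C2 breaks, and C1-C7 changes its bond order; two reactant molecules; the RGD1 data set, computed anew at B3LYP-D3(BJ)/def2-SVP. Nothing else is shared by rule. The numbers of the class are counted over 47 of the reactions of this class from the RGD1 data set that we have computed anew, each with a path of our own that joins its two ends.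

Before we touch the energies, we look at geometry. How stretched is the breaking bond at the saddle points of that collection? The card has a median N6-C2 length of 1.54 Å at the transition states of the class, beside a 10th-percentile N6-C2 length of 1.52 Å. For the new bond to nitrogen, the upper end of the spread is a 90th-percentile C7-N6 length of 2.13 Å.

Now we let the card speak for our own case, bond by bond. For the carbon-carbon contact, the class card's estimate of 1.78 Å for C1-C2 at the transition state, made without this reaction, came out 0.06 Å too short. For the contact to nitrogen, the class card's estimate of 2.02 Å for C7-N6 at the transition state, made without this reaction, came out 0.07 Å too short. For the bond that has to go, the class card's estimate of 1.54 Å for N6-C2 at the transition state, made without this reaction, came out 0.01 Å too long. The optimised saddle point itself shows 1.84 Å for C1-C2 and 2.09 Å for C7-N6 and 1.53 Å for N6-C2 at the transition state. Within that ring of four, C7-N6 at the transition state, 2.09 Å, is longer than N6-C2, 1.53 Å.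

Lengths of different kinds of bond are awkward to set against one another, and we want a common measure of progress. For that measure, bond orders are Wiberg bond orders in the IAO basis, at B3LYP-D3(BJ)/def2-SVP. Which of the two new bonds has come further? On that scale, C1-C2 is further along than C7-N6 at the transition state. How does the new carbon-carbon bond stand against the breaking one? We find that at the transition state, C1-C2 is further along than N6-C2. And the remaining pair: N6-C2 and C7-N6 are about equally far along at the transition state. Where along the path does the saddle point lie? By the calculation, this is a central transition state.

Only now the energies, and we fix the convention once: barriers are counted from the complex of the two partners; unless something else is named they are given in electronic energy, in the gas phase, at ωB97M-V/def2-TZVP//B3LYP-D3(BJ)/def2-SVP. How high do the saddle points of this collection stand? Our anchor is a median barrier of the class of 56.5 kcal/mol in electronic energy above the complex of the two partners. Toward the bottom of the spread we find a 10th-percentile barrier of the class of 45.6 kcal/mol.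

What does the card say for our butene and its partner? Here the class card's estimate of 56.7 kcal/mol for the barrier in electronic energy above the complex of the two partners at ωB97M-V/def2-TZVP//B3LYP-D3(BJ)/def2-SVP in the gas phase, made without this reaction, came out 9.8 kcal/mol too high. How far does such a number go astray across the collection? Testing the card on itself yields a mean absolute error of 7.3 kcal/mol for the card's own estimate of the barrier in electronic energy (the median of the other members), each member left out in turn, and for 15% of the members the left-out estimate lies within two kcal/mol of the calculated barrier.

Last, our own path. For the climb the computation returns a barrier of 46.9 kcal/mol in electronic energy above the complex of the two partners at ωB97M-V/def2-TZVP//B3LYP-D3(BJ)/def2-SVP in the gas phase. From end to end it has a reaction energy of -6.6 kcal/mol in electronic energy between the minima at the two ends of the path at ωB97M-V/def2-TZVP//B3LYP-D3(BJ)/def2-SVP in the gas phase.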